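What happens, bond by bond, when these two molecules react: `CC[C:9]#[N+:4][O-:5].C/[CH:2]=[N:3]/c1ccccc1>>CC[C:9]1=[N:4][O:5][C@@H:2](C)[N:3]1c1ccccc1`?

Begin with what stands on the reacting atoms. Partner A is `CC[C:9]#[N+:4][O-:5]`, which bears N4, O5 and C9, and partner B is `C/[CH:2]=[N:3]/c1ccccc1`, which bears C2 and N3. In partner A, C9 carries an ethyl group and is joined to N4 by a triple bond; N4 bears a formal positive charge, and the O5 attached to it bears a formal negative charge. In partner B, C2 carries a methyl group and one hydrogen and is joined to N3 by a double bond, and N3 carries a phenyl ring.

As drawn, from left to right, this step is a 1,3-dipolar cycloaddition of a nitrile oxide to an imine.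

In the product, C9, N4, O5, C2 and N3 make a five-membered ring. Two bonds form, C9-N3 and O5-C2. C9-N4 drops to a double bond, and N3-C2 drops to a single bond. The ethyl, methyl and phenyl groups stay where they are. That leaves several open questions. How long are the two new bonds at the transition state? How far has each come? Where does that point lie between the two ends of the path? How high is the climb, and what does it cost to bend each partner?

Take them in turn. At the transition state the reacting atoms form a ring of five atoms. The optimised structure has lengths of 2.01 Å for C9-N3 and 2.30 Å for O5-C2 at the transition state. For comparison, the calculation places C9-N3 at 1.39 Å at the product end of the path and O5-C2 at 1.42 Å.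

How far has each bond come? Charges are IAO charges and bond orders are Wiberg bond orders in the IAO basis, at B3LYP-D3(BJ)/def2-SVP. The bond order of C9-N3 at the transition state, 0.35, is larger than that of O5-C2, 0.22. In terms of progress, C9-N3 stands at 31% of its change in bond order at the transition state, and O5-C2 stands at 22% of its change in bond order. The two forming bonds have made 27% of their change in bond order on average, and the optimised structure has a synchronicity of 0.83 at the transition state. This is an early transition state.

What about the bonds already drawn in the two partners? The saddle point shows a C9-N4 bond order of 2.10 at the transition state, an N3-C2 bond order of 1.62 and an N4-O5 bond order of 1.32.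

Which partner gives electrons to which? Between the frontier orbitals of the pair, the gap from the HOMO of partner B to the LUMO of partner A at B3LYP-D3(BJ)/def2-SVP, 6.8 eV, is larger than the gap from the HOMO of partner A to the LUMO of partner B at B3LYP-D3(BJ)/def2-SVP, 5.8 eV.

How high is the climb, then? Here the level is ωB97M-V/def2-TZVP//B3LYP-D3(BJ)/def2-SVP in the gas phase, energies are told in electronic energy and a barrier is measured from the complex of the two partners, save where something else is named. The calculation gives a 17.9 kcal/mol barrier above the complex of the two partners, in electronic energy at ωB97M-V/def2-TZVP//B3LYP-D3(BJ)/def2-SVP in the gas phase.

What does it cost to bend each partner into shape? The electronic distortion energy of partner B at B3LYP-D3(BJ)/def2-SVP in the gas phase, 2.7 kcal/mol, is smaller than that of partner A, 23.5 kcal/mol. Then the interaction of the two bent partners enters the balance. The 23.5 kcal/mol of electronic energy to distort partner A, the 2.7 kcal/mol of electronic energy to distort partner B and the electronic interaction energy of -21.5 kcal/mol between them add up to the barrier of 4.7 kcal/mol in electronic energy above the separated molecules at B3LYP-D3(BJ)/def2-SVP in the gas phase.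

Where does the step end? It ends with a reaction energy of -34.6 kcal/mol between the minima at the two ends of the path, in electronic energy at ωB97M-V/def2-TZVP//B3LYP-D3(BJ)/def2-SVP in the gas phase.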